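Student: What happens to the atoms in `CC(=O)[C:3]#[N+:9][N-:8]C.C1C[C:5](=[O:4])C1>>CC(=O)[C:3]1=[N:9][N:8](C)[C:5]2(CCC2)[O:4]1`, and what margin do I keep on a further step of this kind?

Tutor: Start with the bonds to be made: C3-O4 and N8-C5 form, and no atom leaves its partner. The step drawn here, read from left to right, is a 1,3-dipolar cycloaddition of a nitrile imine to a carbonyl group. Now take the two molecules in turn. The first, `C[N-:8][N+:9]#[C:3]C(C)=O`, is an open chain. Its carbon C3 bears an acetyl group and is drawn triple-bonded to N9, which carries a formal positive charge. N9 is joined to N8, which carries a formal negative charge and a methyl group. The second molecule, `[O:4]=[C:5]1CCC1`, is cyclobutanone, a four-membered carbon ring in which C5 holds the carbonyl oxygen O4. In the product, `CC(=O)[C:3]1=[N:9][N:8](C)[C:5]2(CCC2)[O:4]1`, C3 is joined to O4 and N8 to C5. O4-C5 drops to a single bond, and C3-N9 is drawn double. Both formal charges are gone. C3, N9, N8, C5 and O4 make up a five-membered ring, and C5 also belongs to the four-membered ring, as a spiro centre. Each barrier stands above the separated molecules; nothing was optimised in a solvent model: the gas-phase geometries are kept, and the energy in such a model is computed on them as they are; the level is B3LYP-D3(BJ)/def2-SVP throughout, and the kind of energy is electronic. The barrier of this step is 2.8 kcal/mol in the gas phase, 6.8 kcal/mol in a conductor-like polarizable continuum model of acetonitrile; the shift with the change of medium is +4.0 kcal/mol. In the class as counted, 54 steps, the median shift of the barrier is +2.9 kcal/mol; eight of ten lie between +1.8 kcal/mol and +4.0 kcal/mol; this step, itself counted, lies at the upper edge of that span. Where a further step of this class comes in, the barrier in the conductor-like model of acetonitrile is estimated as the one in the gas phase plus 2.9 kcal/mol, in most cases within 1.1 kcal/mol, the span's greatest distance from the median; what the margin covers is the shift's spread among the counted steps, not a model's error. Taking this step as the case, 2.8 kcal/mol plus 2.9 kcal/mol is 5.7 kcal/mol; computed in the conductor-like model of acetonitrile, the barrier is 6.8 kcal/mol; the two lie 1.1 kcal/mol apart, inside the margin; the barrier in the gas phase, left as it is, lies 4.0 kcal/mol from the value computed in the conductor-like model of acetonitrile.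

How often such an estimate holds was counted on some computed cases of the class; for further cases it may hold less often.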